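`OC[C:8](CCC/[CH:3]=[CH:9]/[CH:1]=[CH2:2])=[CH2:7]`

Two groups sit on C8 of `OC[C:8](CCC/[CH:3]=[CH:9]/[CH:1]=[CH2:2])=[CH2:7]`: a hydroxymethyl group and a chain of three methylene groups that ends at C3. C8 also carries the methylene end C7 through a double bond. C3 is one terminus of a diene that runs through C9 and C1 to the methylene end C2. C9 and C1 bear only hydrogen, and so does C2.

What is the step that joins these two ends of the molecule? It is drawn as `OC[C:8](CCC/[CH:3]=[CH:9]/[CH:1]=[CH2:2])=[CH2:7]>>OC[C@@:8]12CCC[C@H:3]1[CH:9]=[CH:1][CH2:2][CH2:7]2`.

The step drawn here, read from left to right, is an intramolecular Diels-Alder reaction.

Which bonds change? C2-C7 forms, and C3-C8 forms. C1-C9 rises to a double bond. C2-C1 drops to a single bond, C9-C3 drops to a single bond, and C7-C8 drops to a single bond. The product `OC[C@:8]12[CH2:7][CH2:2][CH:1]=[CH:9][C@@H:3]1CCC2` has a six-membered ring fused to a five-membered ring, and the hydroxymethyl group stands on C8, one of the two fusion carbons.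

Where do the structures come from? The saddle point and the minima on both sides were optimised at B3LYP-D3(BJ)/def2-SVP, and the ring fusion at this saddle point is trans. Every other level named below is a single point on those geometries.

What does a change of level do to the barrier of this one step, and how high is that barrier at each level? Both questions are open until the energies are in. Energies are given in electronic energy at B3LYP-D3(BJ)/def2-SVP in the gas phase and a barrier is counted from the reactant at its lowest located minimum, unless something else is named.

Take the shifts in turn, beginning with an exchange of basis set: in electronic energy in the gas phase, the change from B3LYP-D3(BJ)/def2-SVP to B3LYP-D3(BJ)/6-31G(d)//B3LYP-D3(BJ)/def2-SVP moves the barrier, counted from the reactant at its lowest located minimum, by 0.3 kcal/mol: the two values count as about the same.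

The levels that carry no dispersion term come next, with the same two basis sets. With the one, in electronic energy in the gas phase, the change from B3LYP-D3(BJ)/def2-SVP to B3LYP/def2-SVP//B3LYP-D3(BJ)/def2-SVP raises the barrier, counted from the reactant at its lowest located minimum, by 5.3 kcal/mol. With the other, in electronic energy in the gas phase, the change from B3LYP-D3(BJ)/def2-SVP to B3LYP/6-31G(d)//B3LYP-D3(BJ)/def2-SVP raises the barrier, counted from the reactant at its lowest located minimum, by 5.7 kcal/mol.

The series ends with another functional and another basis set: in electronic energy in the gas phase, the change from B3LYP-D3(BJ)/def2-SVP to ωB97X-D/6-311+G(d,p)//B3LYP-D3(BJ)/def2-SVP raises the barrier, counted from the reactant at its lowest located minimum, by 5.2 kcal/mol.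

How high, then, is the barrier itself? The reference value for this step is a barrier that comes to 24.8 kcal/mol above the reactant at its lowest located minimum, in electronic energy at B3LYP-D3(BJ)/def2-SVP in the gas phase. Beside it stands a barrier that comes to 25.1 kcal/mol above the reactant at its lowest located minimum, in electronic energy at B3LYP-D3(BJ)/6-31G(d)//B3LYP-D3(BJ)/def2-SVP in the gas phase. The next entry is a barrier that comes to 30.1 kcal/mol above the reactant at its lowest located minimum, in electronic energy at B3LYP/def2-SVP//B3LYP-D3(BJ)/def2-SVP in the gas phase. Then comes a barrier that comes to 30.5 kcal/mol above the reactant at its lowest located minimum, in electronic energy at B3LYP/6-31G(d)//B3LYP-D3(BJ)/def2-SVP in the gas phase. The series ends in a barrier that comes to 30.0 kcal/mol above the reactant at its lowest located minimum, in electronic energy at ωB97X-D/6-311+G(d,p)//B3LYP-D3(BJ)/def2-SVP in the gas phase.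

And what separates the two ends of the step, the open chain and the fused rings? The reference value here is a reaction energy that comes to -27.1 kcal/mol between the reactant and the product, each at its lowest located minimum, in electronic energy at B3LYP-D3(BJ)/def2-SVP in the gas phase. Beside it stands a reaction energy that comes to -26.6 kcal/mol between the reactant and the product, each at its lowest located minimum, in electronic energy at B3LYP-D3(BJ)/6-31G(d)//B3LYP-D3(BJ)/def2-SVP in the gas phase. The next entry is a reaction energy that comes to -23.2 kcal/mol between the reactant and the product, each at its lowest located minimum, in electronic energy at B3LYP/def2-SVP//B3LYP-D3(BJ)/def2-SVP in the gas phase. Then comes a reaction energy that comes to -22.7 kcal/mol between the reactant and the product, each at its lowest located minimum, in electronic energy at B3LYP/6-31G(d)//B3LYP-D3(BJ)/def2-SVP in the gas phase. The series ends in a reaction energy that comes to -30.6 kcal/mol between the reactant and the product, each at its lowest located minimum, in electronic energy at ωB97X-D/6-311+G(d,p)//B3LYP-D3(BJ)/def2-SVP in the gas phase.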